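In the reaction `[H]/N=[C:6](\[C:7](C)=[C:2](C)C)[NH:3]C>>[H]/N=[C:6]1\[C-:7](C)[C:2](C)(C)[N@H+:3]1C`, one bond has to be made and none broken: N3-C2 forms, and C7-C2 drops to a single bond. The steps classed with this one are steps that start from one molecule, taken from a public data set and computed anew; they share one pattern of bonds with it: a carbon-nitrogen bond forms and a carbon-carbon double bond becomes a single bond. Membership goes by the changing bonds and by which of them share an atom, not by what else the molecule bears; the largest member has 10 non-hydrogen atoms. The reactant is an open-chain amidine. Its carbon C6 is joined to an imine nitrogen that carries one hydrogen, to the amine nitrogen N3 and to the alkene carbon C7. N3 bears one hydrogen and one methyl group. C7 bears one methyl group, and its double-bond partner C2 bears two methyl groups. The new bond joins N3 to the alkene carbon that is not bonded to C6, across the chain N3, C6, C7, C2. At the saddle point the reacting atoms form a ring of four atoms. The product is a four-membered ring of N3, C2, C7 and C6, drawn with two formal charges: N3, now an ammonium nitrogen, carries the positive charge beside its hydrogen and methyl group, and C7 carries the negative charge beside its methyl group. C2 bears N3, C7 and its two methyl groups, and the imine nitrogen stands outside the ring on C6. Counted from the minimum at the reactant end of the path: electronic energies, gas phase, geometries from B3LYP-D3(BJ)/def2-SVP throughout. This step's barrier is 56.2 kcal/mol at B3LYP/def2-SVP and 55.9 kcal/mol at B3LYP-D3(BJ)/def2-SVP: it moves by -0.3 kcal/mol. Eight of ten of the 96 steps of its class computed alike show a move between -1.3 kcal/mol and +0.4 kcal/mol, with a median of -0.4 kcal/mol: this step lies inside that span. A small median move, -0.4 kcal/mol: the allowance is what to mind; what carries over to a next step computed alike is the barrier at B3LYP/def2-SVP plus the class's median, with an allowance of 0.9 kcal/mol, as an estimate of the barrier at B3LYP-D3(BJ)/def2-SVP: the sum lay that near in eight of ten or more of the steps counted. With nothing added this step's barriers at B3LYP/def2-SVP and at B3LYP-D3(BJ)/def2-SVP lie 0.3 kcal/mol apart; the class's median added gives a sum of 55.8 kcal/mol, 0.1 kcal/mol away: within the allowance. The 96 steps counted include this step.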